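The ethyl member: `CC[C:3]1=[C:7](C#N)[C@@H:1]2O[C@H:6]1[CH:2]=[CH:4]2>>CC[C:3]#[C:7]C#N.o1[cH:1][cH:4][cH:2][cH:6]1`

The 2-methoxyphenyl member: `COc1ccccc1[C:3]1=[C:7](C#N)[C@H:1]2O[C@@H:6]1[CH:2]=[CH:4]2>>COc1ccccc1[C:3]#[C:7]C#N.o1[cH:1][cH:4][cH:2][cH:6]1`

Taken from left to right as drawn, the one reaction is a retro-Diels-Alder loss of an alkyne from a 7-oxanorbornadiene to a furan and so is the other.

Single change between the two structures: the group on C3, ethyl in the ethyl member and 2-methoxyphenyl in the 2-methoxyphenyl member.

Left-hand side, both members: one bicyclic molecule. C1, C7, C3, C6, C2 and C4 make a six-membered carbon ring, an oxygen bridges C1 and C6, and C7 carries the cyano group. Right-hand side, both members: two separate molecules. One is furan, its five-membered ring made of that oxygen with C1, C4, C2 and C6. The other is an alkyne with the cyano group on C7 and the varied group on C3.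

Bonds gone: C1-C7 and C6-C3 break. Bonds new on the right: no pair of atoms is bonded there that was unbonded on the left, and the change lies in bond multiplicity. C3-C7 rises to a triple bond. Writing the furan with localised double bonds, C1-C4 and C2-C6 each rise to a double bond, and C4-C2 drops to a single bond.

Where the group sits: directly on C3, an atom whose bonds change, on both sides of the arrow. In the ethyl member the methylene carbon is bound to C3, with the methyl carbon attached to it. In the 2-methoxyphenyl member a ring carbon of the aryl group is bound to C3, and the methoxy group stands on the neighbouring ring carbon.

Reaction energies are ranked with their signs, the more negative being the lower, and not ranked at 1.0 kcal/mol or less apart; what is compared throughout is the electronic reaction energy in the gas phase; structures are not part of the comparison: reactants and products are those optimised at B3LYP-D3(BJ)/def2-SVP for both levels; for both members the reaction energy is taken between the separate, relaxed molecules of the two sides, right-hand side less left-hand side.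

The reaction energies at B3LYP-D3(BJ)/def2-SVP are 11.7 kcal/mol (the ethyl member) and 13.8 kcal/mol (the 2-methoxyphenyl member); the two differ by 2.1 kcal/mol, with the ethyl member the lower.

At B3LYP-D3(BJ)/def2-TZVP the reaction energy of the ethyl member is 8.0 kcal/mol and that of the 2-methoxyphenyl member 9.2 kcal/mol: the ethyl member is lower in reaction energy by 1.2 kcal/mol.

Subtracting the ethyl member's reaction energy from the 2-methoxyphenyl member's gives the energy of a formal exchange: the 2-methoxyphenyl member's reaction forwards, the ethyl member's backwards.

From B3LYP-D3(BJ)/def2-SVP to B3LYP-D3(BJ)/def2-TZVP, -3.7 kcal/mol is the shift of the ethyl member's reaction energy and -4.6 kcal/mol that of the 2-methoxyphenyl member's; that takes the difference from +2.1 kcal/mol to +1.2 kcal/mol: a change of 0.9 kcal/mol.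

The count for this class covers 202 pairs built from 157 reactions: 0.3 kcal/mol is the median size of a difference's change, 4.6 kcal/mol that of a reaction energy's shift; in eight pairs out of ten the change is 0.9 kcal/mol or less; of 108 pairs with a lower member at B3LYP-D3(BJ)/def2-SVP, that member is still the lower at B3LYP-D3(BJ)/def2-TZVP in 97, the other one in none, and the call is too close in 11; this pair is part of that count.

If the pair is a new one of this class, the difference at B3LYP-D3(BJ)/def2-SVP is kept as the estimate at B3LYP-D3(BJ)/def2-TZVP, with 0.9 kcal/mol either way covering eight cases out of ten; the ranking is kept in 97 of 108 ranked pairs; one reaction energy alone shifts by 4.6 kcal/mol in the median, at least double the 0.3 kcal/mol of a difference; whether either level is right in itself, these counts do not say.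

Carried over unchanged, this pair's difference would be off by 0.9 kcal/mol, within the 0.9 kcal/mol allowed; and the ethyl member keeps the lower reaction energy from B3LYP-D3(BJ)/def2-SVP to B3LYP-D3(BJ)/def2-TZVP.

How often such an estimate holds was counted on some computed cases of the class; for further cases it may hold less often.

B3LYP-D3(BJ)/def2-TZVP puts the reaction energies too low: on the same geometries ωB97M-V/def2-TZVP gives +16.2 kcal/mol for the ethyl member and +18.0 kcal/mol for the 2-methoxyphenyl member.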